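Let us put the reactant on the board, `C[NH:5][CH2:7][C:1](=[O:9])[CH2:8]C`, and read it before we ask for any energy. C1 is a ketone carbon, doubly bonded to O9. On one side it carries C8, the methylene of an ethyl group. On the other side it carries C7, a methylene that links C1 to the amine nitrogen N5. N5 holds a methyl group and the hydrogen H5.

Now the products: `[C-]#[O+]`, `C=NC` and `CC`. The whole step is `C[NH:5][CH2:7][C:1](=[O:9])[CH2:8]C>>[O+:9]#[C-:1].C[N:5]=[CH2:7].C[CH3:8]`. C1 gives up both of its carbon neighbours: C8-C1 breaks and C7-C1 breaks, so C1 leaves with O9 alone. The hydrogen changes partners: N5-H5 breaks and C8-H5 forms, which turns the ethyl group into ethane. C7-N5 rises to a double bond, and that gives the imine, while C1-O9 rises to a triple bond, and that gives carbon monoxide. At the saddle point, C1, C7, N5, H5 and C8 make up a five-membered ring of reacting atoms, and the C1-O9 bond lies outside that ring.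

We write one molecule on the left and three on the right, with three bonds that break and one that forms. How high is the barrier for such a step? And how far does the answer depend on the level we ask? The saddle point and the minima on both sides were optimised at B3LYP-D3(BJ)/def2-SVP, and every other level is a single point on those structures. Before any energy goes on the board we fix our convention: what follows is electronic energy at B3LYP-D3(BJ)/def2-SVP in the gas phase wherever nothing else is named, with each barrier counted from the minimum at the reactant end of the path.

We take the shifts as the opening item, starting with the nearest relative of the geometry's own level. Here going from B3LYP-D3(BJ)/def2-SVP to B3LYP/def2-SVP//B3LYP-D3(BJ)/def2-SVP, in electronic energy in the gas phase, moves the barrier, counted from the minimum at the reactant end of the path, by 0.8 kcal/mol, which counts as about the same. Next in our order of levels, going from B3LYP-D3(BJ)/def2-SVP to M06-2X/def2-TZVP//B3LYP-D3(BJ)/def2-SVP, in electronic energy in the gas phase, raises the barrier, counted from the minimum at the reactant end of the path, by 3.4 kcal/mol. For the remaining level, going from B3LYP-D3(BJ)/def2-SVP to ωB97M-V/def2-TZVP//B3LYP-D3(BJ)/def2-SVP, in electronic energy in the gas phase, raises the barrier, counted from the minimum at the reactant end of the path, by 4.7 kcal/mol.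

Now the barriers themselves, in the same order. From the calculations, the barrier in electronic energy above the minimum at the reactant end of the path in the gas phase, always with the saddle point and the minima on both sides as optimised at B3LYP-D3(BJ)/def2-SVP, comes to 81.1 kcal/mol at B3LYP-D3(BJ)/def2-SVP, 81.9 kcal/mol at B3LYP/def2-SVP, 84.5 kcal/mol at M06-2X/def2-TZVP and 85.7 kcal/mol at ωB97M-V/def2-TZVP.

What about the energy between the two ends of the path? At the geometry's own level we have a 25.1 kcal/mol reaction energy in electronic energy between the minima at the two ends of the path at B3LYP-D3(BJ)/def2-SVP in the gas phase. Beside it we write a 22.7 kcal/mol reaction energy in electronic energy between the minima at the two ends of the path at B3LYP/def2-SVP//B3LYP-D3(BJ)/def2-SVP in the gas phase. Then comes a 22.2 kcal/mol reaction energy in electronic energy between the minima at the two ends of the path at M06-2X/def2-TZVP//B3LYP-D3(BJ)/def2-SVP in the gas phase. The final entry on the board is a 20.8 kcal/mol reaction energy in electronic energy between the minima at the two ends of the path at ωB97M-V/def2-TZVP//B3LYP-D3(BJ)/def2-SVP in the gas phase.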